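The forecaster had the two drawn structures, the four bonds that change, the level of theory and the medium; it had no number of the calculation. The reactant `C[NH:7][CH:8](C)[N:3](C)[OH:4]` carries the methylamino nitrogen N7 on the carbon C8, which is also bonded to a methyl group and to N3. N3 bears a methyl group and the hydroxyl oxygen O4. In the product `C[NH:7][N:3](C)[CH:8](C)[OH:4]` the two groups have changed places: O4 sits on C8 and N7 sits on N3, while the bond between C8 and N3 is drawn the same on both sides. Two bonds, C8-N7 and N3-O4, break. Two others, C8-O4 and N3-N7, form. The four reacting atoms make up a ring of four at the transition state.

The forecaster reasoned that an exchange of two groups within a four-membered ring should be costly, since each migrating group would be only partly bonded to both of its partners. It expected the lone pairs on N7 and O4 to ease this by donating toward the receiving atoms. It also expected C8, as a secondary carbon, to tolerate some positive character as its bond to nitrogen stretched. From this the forecaster concluded that the barrier should be high but reachable. The forecaster thought that the product should be the more stable side, and that this would pull the transition state somewhat toward the reactant. It argued that both new bonds would have to be developed before either old bond could be given up, so it expected a central transition state. For the lengths, it expected C8-N7 to be stretched clearly beyond a normal single bond. It expected C8-O4 to be slightly shorter than that, since it pictured the oxygen coming close while the nitrogen was still attached.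

The geometry of the saddle point comes next. The calculation gives C8-N7 at 1.56 Å and N3-O4 at 2.33 Å and C8-O4 at 2.27 Å and N3-N7 at 1.64 Å at the transition state. How much bonding stands behind these distances is a question for the bond orders, and the bond orders are of Wiberg's kind, in the IAO basis and the charges are IAO charges, at B3LYP-D3(BJ)/def2-SVP on the data set's geometries. At carbon, the calculation finds a bond order of 0.75 for C8-N7 at the transition state and a bond order of 0.12 for C8-O4. At N3 it finds a bond order of 0.17 for N3-O4 and a bond order of 0.71 for N3-N7. For the two bonds at N3, N3-O4 stands at 86% of its change in bond order, and N3-N7 stands at 69% of its change in bond order. For the two bonds at carbon, C8-N7 stands at 26% of its change in bond order, and C8-O4 stands at 11% of its change in bond order. The guess that both new bonds would develop before either old bond was given up does not hold: N3-O4 is mostly broken while C8-O4 has barely begun to form. Over the whole ring, the four forming and breaking bonds have made 48% of their change in bond order on average. The charges at the saddle point are -0.96 e on O4 and 0.18 e on C8.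

The energies need a convention: what follows is electronic energy at B3LYP-D3/TZVP in the gas phase wherever nothing else is named, with each barrier counted from the reactant as the data set optimised it on its own. The RGD1 data set reports no path followed from this saddle point at a DFT level; it assigned the saddle point to this reaction with a trained classifier; the energies, at B3LYP-D3/TZVP, are the set's own, and the bond orders and charges are ours, at B3LYP-D3(BJ)/def2-SVP on the set's geometries. The data set lists this step in the opposite direction: the side told here as the reactant is the one that it lists as the product, and the barrier told here is counted from the data set's own energies of the saddle point and of that side. For the step as told here the calculation gives a barrier in electronic energy at B3LYP-D3/TZVP in the gas phase (above the reactant as the data set optimised it on its own) that comes to 73.4 kcal/mol. Between the two sides it gives a -11.2 kcal/mol reaction energy in electronic energy at B3LYP-D3/TZVP in the gas phase (between the molecules of the two sides, each as the data set optimised it on its own). For the way back it gives a reverse barrier in electronic energy at B3LYP-D3/TZVP in the gas phase (above the product as the data set optimised it on its own) that comes to 84.6 kcal/mol.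

The verdicts are taken item by item. On the position of the saddle point: the blind forecast that the transition state would be central holds: the saddle point is central. On the breaking bond at carbon: the blind forecast of 2.05 Å for C8-N7 at the transition state came out 0.49 Å too long. On the forming bond at carbon: the forecast of 1.95 Å for C8-O4 came out 0.32 Å too short. On the barrier: the blind forecast of 42.0 kcal/mol for the barrier in electronic energy at B3LYP-D3/TZVP in the gas phase (above the reactant as the data set optimised it on its own) came out 31.4 kcal/mol too low.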